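Note to self: read the groups off the structures before anything else. In `CC(C)/[CH:5]=[S+:2]/[O-:3].C[C:8](C(=O)C(F)(F)F)=[CH2:9]>>CC(C)[C@@H:5]1[S:2][O:3][C@:8](C)(C(=O)C(F)(F)F)[CH2:9]1` the left molecule has C5 carrying an isopropyl group and one hydrogen. C5 is double-bonded to S2, which holds the formal plus charge, and O3 sits on S2 with the formal minus charge and no other neighbour. The right molecule is an alkene with two unlike ends: C9 is a bare methylene end with two hydrogens, and C8 carries a methyl group and a trifluoroacetyl group, whose carbonyl carbon is bonded directly to C8 and whose other carbon holds the three fluorines.

As drawn, from left to right, this step is a 1,3-dipolar cycloaddition of a sulfine (a thiocarbonyl oxide) to an alkene.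

Two bonds form, and each joins one molecule to the other. C5-C9 links the isopropyl-bearing carbon to the methylene end of the alkene. O3-C8 links the oxygen to the alkene carbon with the methyl and trifluoroacetyl groups. C5-S2 drops to a single bond. C9-C8 drops to a single bond. S2-O3 is drawn single on both sides of the arrow. No bond inside the isopropyl, methyl or trifluoroacetyl groups changes as drawn. At the saddle point the reacting atoms form a ring of five atoms, and the transition state is endo, with the trifluoroacetyl carbonyl group s-trans to the reacting C9-C8 double bond.

What is new in the product is a saturated five-membered ring with sulfur and oxygen adjacent and no formal charges. C5 now bears S2 and C9 beside its isopropyl group and hydrogen, and C8 bears O3 and C9 beside its methyl and trifluoroacetyl groups.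

Gas phase, electronic energies, barriers from the separated molecules; the geometries come from B3LYP-D3(BJ)/def2-SVP. 15.4 kcal/mol at M06-2X/def2-TZVP, 15.6 kcal/mol at ωB97M-V/def2-TZVP: this step's barrier moves by +0.2 kcal/mol between the two. The 423 steps of its class computed alike show +0.3 kcal/mol in the median for that change, eight of ten between -0.3 kcal/mol and +0.8 kcal/mol: this step lies inside that span. The class's median move, +0.3 kcal/mol, is small: what counts on a next step of this class computed alike is the allowance: the barrier at M06-2X/def2-TZVP with the median added came within 0.6 kcal/mol of the barrier at ωB97M-V/def2-TZVP in eight of ten or more of these steps. For this step too the sum came within the allowance: 15.7 kcal/mol, 0.1 kcal/mol from its barrier at ωB97M-V/def2-TZVP.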